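`O=[C:9]1NC[CH2:5][O:4]1`

Ring oxygen O4 sits between two carbons, the carbonyl carbon C9 and the methylene carbon C5, and H5 is one of the two hydrogens on C5: `O=[C:9]1NC[CH2:5][O:4]1>>O=[CH:9]NC[CH:5]=[O:4]`. What changes in this step is this: a carbon-hydrogen bond forms, a carbon-hydrogen bond breaks, a carbon-oxygen bond breaks and a carbon-oxygen single bond becomes a double bond; the class of this step holds steps that start from one molecule, taken from two public data sets and computed anew, that share one pattern of such changes with it. In the steps of one class the same bonds change and the same ones share an atom; the members have at most 9 non-hydrogen atoms.

The starting molecule is a cyclic carbamate built on a saturated ring. Going round the ring from C9, one meets the nitrogen, which bears one hydrogen, then an unlabelled methylene group, then C5, then O4, which closes back onto C9. C9 bears a carbonyl oxygen outside the ring and has no hydrogen of its own. One molecule goes in and one comes out, with no second reagent in the equation. The C5-H5 bond breaks and the C9-H5 bond forms, which carries H5 across from C5 to C9. The C9-O4 bond breaks, and this opens the ring. C5-O4 rises to a double bond. At the saddle point, C9, H5, C5 and O4 make up a ring of four atoms. The product is an open chain with a new aldehyde at one end, where C5 bears O4 and one remaining hydrogen, and a new formamide at the other, where C9 bears the former H5.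

The geometries come from B3LYP-D3(BJ)/def2-SVP; the barriers, electronic energies in the gas phase, count from the minimum at the reactant end of the path. Between B3LYP-D3(BJ)/def2-SVP and ωB97M-V/def2-TZVP this step's barrier moves by +1.3 kcal/mol: from 90.1 kcal/mol to 91.4 kcal/mol. Eight of ten of the 64 steps of its class computed alike show a move between +1.3 kcal/mol and +4.9 kcal/mol, with a median of +2.5 kcal/mol: this step lies at the lower edge of that span. What carries over to a next step computed alike is the barrier at B3LYP-D3(BJ)/def2-SVP plus the class's median, with an allowance of 2.4 kcal/mol, as an estimate of the barrier at ωB97M-V/def2-TZVP: in the class itself that held for eight of ten or more of the steps. This step's own two misses: 1.3 kcal/mol with nothing added, 1.2 kcal/mol with the median added (92.6 kcal/mol against 91.4 kcal/mol); the second is within the allowance. This step is one of the 64 steps counted.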